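How high is the barrier of this step, and how does its value depend on the kind of energy, the level of theory and the medium?

In `C=C/[CH:7]=[N+:1](/C)[O-:5].FC(F)[C:2]1=[CH:9]CCC1>>C=C[C@@H:7]1[N:1](C)[O:5][C@@:2]2(C(F)F)CCC[C@@H:9]12`, C7 carries a vinyl group and one hydrogen and is doubly bonded to N1, which carries a methyl group and O5 with its formal negative charge. On the other partner, C2 carries the difluoromethyl group and C9 one hydrogen, and the double bond between them lies in a five-membered ring. Two bonds form, C7-C9 and O5-C2, and C7-N1 and C9-C2 each drop to a single bond. The new ring holds C7, N1, O5, C2 and C9.

The step drawn here, read from left to right, is a 1,3-dipolar cycloaddition of a nitrone to an alkene.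

The ring that holds the reacting double bond sits under the dipole's middle atom, and the group on that ring's reacting carbon points away from that atom.

The forecaster reasoned that distortion of the planar nitrone and the ring alkene would set the barrier, along with the match of the frontier orbitals. It expected the loss of vinyl conjugation at C7 to raise the cost of distortion. The forecaster thought that the difluoromethyl group would draw density from the alkene and leave the pairing with the nitrone unbalanced. It expected the new quaternary centre at C2 to add cost at the transition state as well. The forecaster expected two new single bonds in place of the two pi bonds to release energy. It reasoned that the loss of vinyl conjugation and the new quaternary carbon would temper that gain.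

As a convention, the level is ωB97M-V/def2-TZVP//B3LYP-D3(BJ)/def2-SVP in the gas phase, the energies are given in electronic energy and a barrier is counted from the separated molecules, unless something else is named. The calculation gives a 17.3 kcal/mol barrier above the separated molecules, in electronic energy at ωB97M-V/def2-TZVP//B3LYP-D3(BJ)/def2-SVP in the gas phase. The blind forecast of 17.0 kcal/mol for the barrier in electronic energy above the separated molecules at ωB97M-V/def2-TZVP//B3LYP-D3(BJ)/def2-SVP in the gas phase lies 0.3 kcal/mol under the calculated value and counts as a hit.

The kinds of energy can now be taken in turn, starting from this bare electronic value. Including the vibrational zero point, the saddle point stands at an 18.5 kcal/mol barrier above the separated molecules, in electronic energy with zero-point energy at ωB97M-V/def2-TZVP//B3LYP-D3(BJ)/def2-SVP in the gas phase. The enthalpy of activation is the heat content of the saddle point minus that of the separated molecules, with zero-point and thermal energy counted in. For this quantity the calculation finds a 17.9 kcal/mol barrier above the separated molecules, in enthalpy at ωB97M-V/def2-TZVP//B3LYP-D3(BJ)/def2-SVP in the gas phase. Passing to free energy, the saddle point comes out with a 32.3 kcal/mol barrier above the separated molecules, in free energy (harmonic, 1 atm) at ωB97M-V/def2-TZVP//B3LYP-D3(BJ)/def2-SVP in the gas phase. The treatment of the low modes comes next, with a 32.7 kcal/mol barrier above the separated molecules, in free energy (low modes after Grimme, 1 atm) at ωB97M-V/def2-TZVP//B3LYP-D3(BJ)/def2-SVP in the gas phase as its result. The standard state closes this sequence, with a 30.4 kcal/mol barrier above the separated molecules, in free energy (harmonic, 1 M) at ωB97M-V/def2-TZVP//B3LYP-D3(BJ)/def2-SVP in the gas phase and a 30.8 kcal/mol barrier above the separated molecules, in free energy (low modes after Grimme, 1 M) at ωB97M-V/def2-TZVP//B3LYP-D3(BJ)/def2-SVP in the gas phase as its two values.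

Turning to the level of theory, keeping the structures of the saddle point and of the minima on both sides as B3LYP-D3(BJ)/def2-SVP gave them, the barrier in electronic energy above the separated molecules in the gas phase is 11.4 kcal/mol at B3LYP-D3(BJ)/def2-SVP, 19.2 kcal/mol at B3LYP-D3(BJ)/def2-TZVP, 19.4 kcal/mol at M06-2X/def2-TZVP and 17.3 kcal/mol at ωB97M-V/def2-TZVP. Read as a shift, from B3LYP-D3(BJ)/def2-SVP to B3LYP-D3(BJ)/def2-TZVP//B3LYP-D3(BJ)/def2-SVP the barrier, counted from the separated molecules, rises by 7.8 kcal/mol; both barriers are in electronic energy in the gas phase. In the same way, from B3LYP-D3(BJ)/def2-SVP to M06-2X/def2-TZVP//B3LYP-D3(BJ)/def2-SVP the barrier, counted from the separated molecules, rises by 8.0 kcal/mol; both barriers are in electronic energy in the gas phase.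

The medium is the remaining question. For the polar continuum, going from the gas phase to a conductor-like polarizable continuum model of acetonitrile at B3LYP-D3(BJ)/def2-SVP, in electronic energy, raises the barrier, counted from the separated molecules, by 4.1 kcal/mol, and going from the gas phase to the SMD (solvation model based on density) continuum model of acetonitrile at B3LYP-D3(BJ)/def2-SVP, in electronic energy, raises the barrier, counted from the separated molecules, by 4.3 kcal/mol. For the nonpolar continuum, going from the gas phase to a conductor-like polarizable continuum model of toluene at B3LYP-D3(BJ)/def2-SVP, in electronic energy, raises the barrier, counted from the separated molecules, by 2.2 kcal/mol, and going from the gas phase to the SMD (solvation model based on density) continuum model of toluene at B3LYP-D3(BJ)/def2-SVP, in electronic energy, raises the barrier, counted from the separated molecules, by 3.3 kcal/mol.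

The step leads on to the bicyclic product. The path ends with a reaction energy of -28.5 kcal/mol between the minima at the two ends of the path, in electronic energy at ωB97M-V/def2-TZVP//B3LYP-D3(BJ)/def2-SVP in the gas phase. The geometry's own level gives a reaction energy of -19.4 kcal/mol between the minima at the two ends of the path, in electronic energy at B3LYP-D3(BJ)/def2-SVP in the gas phase. The two sides also show a reaction energy of -35.0 kcal/mol between the separate, relaxed molecules of the two sides, in electronic energy at ωB97M-V/def2-TZVP//B3LYP-D3(BJ)/def2-SVP in the gas phase. The blind forecast of -24.0 kcal/mol for the reaction energy in electronic energy between the separate, relaxed molecules of the two sides at ωB97M-V/def2-TZVP//B3LYP-D3(BJ)/def2-SVP in the gas phase lies 11.0 kcal/mol over the calculated value.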